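`C[C:1]1(C)[CH:7]=[CH:5][CH:4]=[CH:8][S:6]1>>C[C:1](C)=[CH:7]/[CH:5]=[CH:4]\[CH:8]=[S:6]`

`CC(C)[C:7]1=[CH:5][CH:4]=[CH:8][S:6][C:1]1(C)C>>CC(C)[C:7](/[CH:5]=[CH:4]\[CH:8]=[S:6])=[C:1](C)C`

Taken from left to right as drawn, each of the two reactions is a six-electron ring opening of a 2H-thiopyran, in which the bond from sulfur to the saturated ring carbon breaks, to an open-chain thiocarbonyl compound with a cis middle double bond.

The hydrogen member and the isopropyl member differ at one position: C7 bears a hydrogen atom in the hydrogen member and an isopropyl group in the isopropyl member. The left-hand side of each reaction is a six-membered ring of five carbons and one sulfur. In that ring, S6 is bonded to C8 on one side and to C1 on the other, C1 is the saturated carbon with two methyl groups, and the double bonds are C7-C5 and C4-C8. The right-hand side of each reaction is an open chain with S6 at one end and C1, with its two methyl groups, at the other. In both members, S6-C1 breaks. S6-C8 rises to a double bond, which gives the chain its thiocarbonyl end. C1-C7 rises to a double bond, and C5-C4 rises to a double bond. C7-C5 drops to a single bond, and C4-C8 drops to a single bond. The changed group sits directly on C7, an atom whose bonds change. On the left-hand side, C7 is next to C1, one end of the S6-C1 bond. On the right-hand side, C7 is doubly bonded to C1 and singly bonded to C5.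

A difference of 1.0 kcal/mol or less is too close to call; above that, the lower reaction energy is the more negative or less positive one; only the level changes; the reaction energies stay electronic and in the gas phase; one definition serves both members: right-hand side less left-hand side, taken between the reactant and the product, each at its lowest located minimum; reactants and products keep the structures optimised at B3LYP-D3(BJ)/def2-SVP, at whichever level their energy is computed.

The reaction energies at B3LYP-D3(BJ)/def2-SVP are 10.9 kcal/mol (the hydrogen member) and 15.6 kcal/mol (the isopropyl member): the hydrogen member is lower in reaction energy by 4.7 kcal/mol.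

The hydrogen member has a reaction energy of 10.0 kcal/mol at B3LYP-D3(BJ)/def2-TZVP, the isopropyl member one of 14.3 kcal/mol: a difference of 4.3 kcal/mol, and the hydrogen member lies lower.

The difference, the isopropyl member's reaction energy less the hydrogen member's, is what a formal exchange would cost or give: the isopropyl member's reaction forwards together with the hydrogen member's backwards.

The hydrogen member's reaction energy shifts by -0.9 kcal/mol between B3LYP-D3(BJ)/def2-SVP and B3LYP-D3(BJ)/def2-TZVP; the isopropyl member's shifts by -1.3 kcal/mol: the difference goes from +4.7 kcal/mol to +4.3 kcal/mol, a change of 0.4 kcal/mol.

In this class, where 263 pairs of 242 reactions are counted, a pair's difference changes by a median of 0.4 kcal/mol, against 0.6 kcal/mol for a reaction energy alone, both as sizes; in eight pairs out of ten the change is 0.7 kcal/mol or less; a lower member is named at B3LYP-D3(BJ)/def2-SVP in 222 pairs; at B3LYP-D3(BJ)/def2-TZVP that member stays lower in 216, gives way in none, and the call is too close in 6; the pairs counted for the class include this pair.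

Given a further pair from this class, take the difference as it stands at B3LYP-D3(BJ)/def2-SVP and use that value at B3LYP-D3(BJ)/def2-TZVP: eight pairs out of ten stay within 0.7 kcal/mol; in 216 of the 222 ranked pairs the lower member stays the same; single reaction energies are shifted more, but less than twice as much: 0.6 kcal/mol against 0.4 kcal/mol in the median; the 0.7 kcal/mol reflects how the differences scatter, not how accurate either level is.

This pair: a change of 0.4 kcal/mol in the difference, within the 0.7 kcal/mol that covers eight pairs in ten; the hydrogen member stays the lower member, at B3LYP-D3(BJ)/def2-SVP and at B3LYP-D3(BJ)/def2-TZVP.

How often such an estimate holds was counted on some computed cases of the class; for further cases it may hold less often.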